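`COC(=O)[C:4](C#N)=[N+:5]=[N-:8].N#C[C:9]#[CH:3]`

Let us put the bonds on the board. Two bonds have to be made: C4-C3 forms and N8-C9 forms. No bond of the drawing is cut outright. The diazo compound is `COC(=O)[C:4](C#N)=[N+:5]=[N-:8]`. Its carbon C4 carries a methyl ester group and a cyano group, and it is tied to the chain N5, N8, with the formal positive charge on N5 and the negative one on N8. The alkyne is `N#C[C:9]#[CH:3]`. Here C3 is the end that bears hydrogen and C9 is the end that bears the cyano group. The product is `COC(=O)[C@@:4]1(C#N)[N:5]=[N:8][C:9](C#N)=[CH:3]1`, a ring of five atoms as drawn.

We read the other changes off the drawings. C4-N5 drops to a single bond, and the triple bond C3-C9 is drawn as a double bond in the ring. C4 ends up with four different neighbours: the ester, the cyano group, N5 and C3.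

What do we want to know? How long are the two new contacts at the start of the stretch in which the bonds change, and what is the energy there? Where on that stretch does the transition state lie? How far have C4-C3 and N8-C9 each come at that place? And how high is the barrier?

We need two conventions for this walk. For the bookkeeping of electrons, charges are IAO charges and bond orders are Wiberg bond orders in the IAO basis. For the energies, what follows is electronic energy at B3LYP-D3(BJ)/def2-SVP in the gas phase wherever nothing else is named, with each barrier counted from the complex of the two partners.

Now we start at the reactant end and look at the two gaps between the partners, carbon to carbon and nitrogen to carbon. In the calculation, 3% into the stretch of the path in which the bonds change, the electronic energy at B3LYP-D3(BJ)/def2-SVP in the gas phase stands at 13.0 kcal/mol above the complex of the two partners; C4-C3 is 2.49 Å long (bond order 0.07), N8-C9 is 2.62 Å long (0.05).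

Next we move along and watch the same two distances, their bond orders and the energy, until we stand at the top of the profile. The reacting atoms C4, N5, N8, C9 and C3 make up a ring of five atoms there, with the ester carbonyl group turned s-trans to the C4-N5 bond. As for the place, the transition state lies at 34% of the stretch of the path in which the bonds change. At that spot, 34% into the stretch of the path in which the bonds change, the electronic energy at B3LYP-D3(BJ)/def2-SVP in the gas phase stands at 22.5 kcal/mol above the complex of the two partners; C4-C3 is 2.11 Å long (bond order 0.36), N8-C9 is 2.30 Å long (0.26).

How is that position to be called? The computed answer is that judged by how far the bond changes have come, the transition state is early.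

Does anything interrupt the way to the product, a second hump or a resting place? Followed to the ring, C4-C3 reaches half of its change at 43% of the stretch of the path in which the bonds change, and N8-C9 reaches half of its change at 57% of that stretch. Over its whole length, the path runs in one stage.

That leaves the height. The top of the path corresponds to a barrier in electronic energy above the complex of the two partners at B3LYP-D3(BJ)/def2-SVP in the gas phase that comes to 22.5 kcal/mol. On the same geometries, a second functional yields a barrier in electronic energy above the complex of the two partners at ωB97M-V/def2-TZVP//B3LYP-D3(BJ)/def2-SVP in the gas phase that comes to 24.5 kcal/mol.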